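`COC(=O)[C@H:7]1O[CH2:6][CH:8]=[CH:1]1`

The ester group sits directly on C7, one of the two ring carbons joined to the ring oxygen in `COC(=O)[C@H:7]1O[CH2:6][CH:8]=[CH:1]1`. C7 also bears H7 and is bonded to C1, one end of the ring's carbon-carbon double bond, so with four different groups on it C7 is a stereocentre as drawn. The other carbon joined to the ring oxygen, C6, is a methylene: it carries H6 and one unnamed hydrogen, and its remaining ring bond runs to C8, the other end of that double bond. C1 and C8 each bear one hydrogen. The whole reaction as drawn is `COC(=O)[C@H:7]1O[CH2:6][CH:8]=[CH:1]1>>COC(=O)[c:7]1o[cH:6][cH:8][cH:1]1.[H][H]`. As drawn, from left to right, this step is a loss of dihydrogen from a five-membered ring (a 1,4-elimination across the ring).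

The two hydrogens that leave are H7 from C7 and H6 from C6, one from each ring carbon flanking the oxygen. Two bonds break, H7-C7 and C6-H6, and one new bond forms, H7-H6, which makes the dihydrogen molecule `[H][H]`. Inside the ring, C7-C1 rises to a double bond, C8-C6 rises to a double bond, and C1-C8 drops to a single bond. The ring oxygen stays joined to C7 and C6, the ester group stays on C7, and C1 and C8 keep their hydrogens. The organic product `COC(=O)[c:7]1[cH:1][cH:8][cH:6]o1` is a furan: its five-membered ring now holds two double bonds in the Kekulé drawing, C7 bears no hydrogen and is a stereocentre no longer, and C6 bears one hydrogen.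

The geometries come from B3LYP-D3(BJ)/def2-SVP; the barriers, electronic energies in the gas phase, count from the reactant at its lowest located minimum. Between B3LYP-D3(BJ)/def2-SVP and B3LYP-D3(BJ)/def2-TZVP this step's barrier moves by +1.6 kcal/mol: from 49.9 kcal/mol to 51.5 kcal/mol. The 149 steps of its class computed alike show +0.9 kcal/mol in the median for that change, eight of ten between +0.3 kcal/mol and +1.7 kcal/mol: this step lies inside that span. Add the class's median to a barrier at B3LYP-D3(BJ)/def2-SVP: in eight of ten or more of these steps the sum lay within 0.8 kcal/mol of the barrier at B3LYP-D3(BJ)/def2-TZVP; on a next step of the class allow for as much. For this step the sum is 50.8 kcal/mol and the barrier at B3LYP-D3(BJ)/def2-TZVP 51.5 kcal/mol: 0.7 kcal/mol apart, within the allowance.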